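On the reacting atoms, as drawn in `O=[C:1]1[C@@H:8]2[CH:6]=[CH:7][C@H:10]([O:2]1)[C:3](c1ccccn1)=[CH:11]2>>O=[C:1]=[O:2].c1ccc(-[c:3]2[cH:10][cH:7][cH:6][cH:8][cH:11]2)nc1`: C8 and C10 are the two bridgeheads of the bicycle, each with one hydrogen. C8 carries C1, the carbonyl carbon of the lactone, and C10 carries O2, the lactone's ring oxygen. Next to C10 stands C3, which bears the pyridyl group, attached through the pyridine carbon beside the nitrogen. Next to C8 stands C11, with one hydrogen.

The step drawn here, read from left to right, is a retro-Diels-Alder loss of carbon dioxide from the bicyclic adduct of a 2-pyrone and an alkyne.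

Worth keeping the skeleton straight for later. Three two-atom bridges join C8 and C10 in `O=[C:1]1[O:2][C@H:10]2[CH:7]=[CH:6][C@@H:8]1[CH:11]=[C:3]2c1ccccn1`: the alkene carbons C6 and C7, the alkene carbons C11 and C3, and the lactone pair C1 and O2. Any two bridges plus the bridgeheads make a six-membered ring, and the molecule holds three such rings.

Two bonds break: C8-C1 and C10-O2. Both belong to the lactone bridge, which leaves whole as `O=[C:1]=[O:2]`. In it, O2-C1 rises to a double bond, and C1 now bears two double-bonded oxygens. What is new on the other side, in `[cH:6]1[cH:7][cH:10][c:3](-c2ccccn2)[cH:11][cH:8]1`, is a benzene ring of C3, C10, C7, C6, C8 and C11. C8-C6, C8-C11, C7-C10 and C10-C3 gain double-bond character there. C8 and C10 now each bear one hydrogen as plain ring carbons, and C3 is the ring carbon bearing the pyridyl group.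

Barriers from the reactant at its lowest located minimum, in electronic energy, in the gas phase, on geometries optimised at B3LYP-D3(BJ)/def2-SVP.

At B3LYP/def2-SVP this step's barrier is 16.3 kcal/mol, at B3LYP-D3(BJ)/def2-SVP 16.1 kcal/mol: a move by -0.2 kcal/mol.

For that change the class's median is -0.4 kcal/mol over 357 steps computed alike; eight of ten lie between -0.7 kcal/mol and -0.1 kcal/mol; this step lies inside that span.

For a next step computed alike expect the barrier at B3LYP-D3(BJ)/def2-SVP within 0.3 kcal/mol of its barrier at B3LYP/def2-SVP plus the class's median: in the class itself that held for eight of ten or more of the steps.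

With nothing added this step's barriers at B3LYP/def2-SVP and at B3LYP-D3(BJ)/def2-SVP lie 0.2 kcal/mol apart; adding the median gives 15.9 kcal/mol and leaves 0.2 kcal/mol: within the allowance.

This step is one of the 357 steps counted.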